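The forecaster thought first of the three-membered ring in `C[C@H:9]1[O:5][C@H:1]1C=O`, an epoxide that carries a methyl group on C9 and an aldehyde group together with H1 on C1. In the step as drawn, `C[C@H:9]1[O:5][C@H:1]1C=O>>C[CH2:9][O+:5]=[C:1]=C[O-]`, the ring bond C9-C1 breaks, C1-H1 breaks and C9-H1 forms. O5 keeps both of its carbon neighbours. The drawn product `C[CH2:9][O+:5]=[C:1]=C[O-]` has a positive formal charge on O5 and a negative one on the oxygen that belonged to the aldehyde, with C1 in the middle of two double bonds.

The forecaster reasoned that a species with separated charges should lie high above the neutral epoxy aldehyde when nothing surrounds it to support the charges. It reasoned that the aldehyde group would take up what C1 gives away as H1 leaves, and that the methyl group on C9 would help only weakly. The forecaster pictured H1 crossing over the breaking ring bond in a tight arrangement of three centres, and it expected this to cost extra energy. On those grounds a very high barrier was expected. The forecaster inferred that the transition state should come late. It expected the ring bond between the two carbons to be largely gone there, and it expected the new bond from C9 to H1 to be on the way to its final length with H1 still partly held by C1.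

Now to what the calculation gives. The path runs in one stage. At the saddle point it finds lengths of 1.18 Å for C9-H1 and 1.55 Å for C1-H1 and 1.85 Å for C9-C1 at the transition state. For reference, the ring bond starts from a C9-C1 distance of 1.49 Å at the reactant end of the path, and the new bond to hydrogen ends at a C9-H1 distance of 1.10 Å at the product end of the path. For the bookkeeping of the bonds, charges are IAO charges and bond orders are Wiberg bond orders in the IAO basis, at B3LYP-D3(BJ)/def2-SVP. By that count, on average the three forming and breaking bonds stand at 71% of their change in bond order at the transition state. The ring bond between the carbons still shows a bond order of 0.36 for C9-C1, next to a bond order of 0.66 for C9-H1. The migrating hydrogen carries 0.19 e on H1.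

The energies come next, and what follows is electronic energy at ωB97M-V/def2-TZVP on geometries from B3LYP-D3(BJ)/def2-SVP in the gas phase wherever nothing else is named, with each barrier counted from the minimum at the reactant end of the path. The calculation places the product at a reaction energy of 45.3 kcal/mol in electronic energy between the minima at the two ends of the path at ωB97M-V/def2-TZVP//B3LYP-D3(BJ)/def2-SVP in the gas phase. For the climb to the saddle point, on this one geometry the barrier in electronic energy above the minimum at the reactant end of the path in the gas phase comes to 76.9 kcal/mol at B3LYP-D3(BJ)/def2-SVP, 77.7 kcal/mol at M06-2X/def2-TZVP and 76.0 kcal/mol at ωB97M-V/def2-TZVP.

That leaves the guesses, one at a time. On where the saddle point stands along the path: the blind forecast that the transition state would be late holds: the saddle point is late. On the new bond to hydrogen: the blind forecast of 1.30 Å for C9-H1 at the transition state came out 0.12 Å too long, which counts as a hit. On the ring bond: the forecast of 2.05 Å for C9-C1 came out 0.20 Å too long. On the height of the climb: the blind forecast of 62.0 kcal/mol for the barrier in electronic energy above the minimum at the reactant end of the path at ωB97M-V/def2-TZVP//B3LYP-D3(BJ)/def2-SVP in the gas phase came out 14.0 kcal/mol too low.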